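Student: What actually happens at the ring carbon in this reaction, `C[C:4](=[S:9])[O:6][c:3]1cccc(C=O)c1>>C[C:4]([S:9][c:3]1cccc(C=O)c1)=[O:6]`?

Tutor: Let me put your question sharply: when C3 trades one partner for another, how far has each bond come at the top of the path, and what does that moment cost? As drawn, from left to right, this step is a 1,3 shift of an aryl group from oxygen to sulfur in O-aryl thiono compounds.

Start with the drawing and read it atom by atom. On the left, C3 is a ring carbon bound to O6, O6 is bound to C4, and C4 carries a methyl group and a double bond to S9. On the right, C3 is bound to S9, and C4 keeps its methyl group but now has its double bond to O6. So C3-S9 forms and C3-O6 breaks. Meanwhile O6-C4 rises to a double bond and C4-S9 drops to a single bond. The ring also carries an aldehyde group, meta to C3, and that group is drawn alike on both sides.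

Now we can ask what the structure looks like at the top. How long are the two bonds at C3 there? The optimised structure has lengths of 2.28 Å for C3-S9 and 1.86 Å for C3-O6 at the transition state. For scale, the path starts with C3-O6 at 1.39 Å at the reactant end of the path and ends with C3-S9 at 1.78 Å at the product end of the path.

How far has each bond come? For that we need bond orders, and the charges are IAO charges and the bond orders are of Wiberg's kind, in the IAO basis, at B3LYP-D3(BJ)/def2-SVP. At this point of the path the calculation has a bond order of 0.54 for C3-S9 at the transition state and a bond order of 0.44 for C3-O6. In terms of progress, C3-S9 stands at 53% of its change in bond order, and C3-O6 stands at 54% of its change in bond order. The pair shows a synchronicity of 0.99 at the transition state. On the C4 side the structure carries a bond order of 1.48 for O6-C4 at the transition state and a bond order of 1.38 for C4-S9.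

Where, then, does this structure lie between reactant and product? This is a central transition state. Is there any intermediate to look for along the way? The path runs in one stage.

Which of the two heteroatoms gives up electrons on the way to the top? S9 carries a charge of -0.14 e on S9 at the reactant end of the path and a charge of -0.03 e on S9 at the transition state. O6 carries a charge of -0.28 e on O6 at the reactant end of the path and a charge of -0.35 e on O6 at the transition state.

That leaves the cost. Here the level is ωB97M-V/def2-TZVP//B3LYP-D3(BJ)/def2-SVP in the gas phase, energies are told in electronic energy and a barrier is measured from the reactant at its lowest located minimum, save where something else is named. How high is the climb? The calculation gives a 43.0 kcal/mol barrier above the reactant at its lowest located minimum, in electronic energy at ωB97M-V/def2-TZVP//B3LYP-D3(BJ)/def2-SVP in the gas phase. And where does the step end? It closes with a reaction energy that comes to -12.2 kcal/mol between the reactant and the product, each at its lowest located minimum, in electronic energy at ωB97M-V/def2-TZVP//B3LYP-D3(BJ)/def2-SVP in the gas phase.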